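`Brc1ccc([C:3]([CH:4]=[C:5]=[O:7])=[O:2])cc1.[CH:1]#[CH:10]`

You have two bonds to make here, O2-C1 and C5-C10, and you will find both on the right-hand side of `Brc1ccc([C:3]([CH:4]=[C:5]=[O:7])=[O:2])cc1.[CH:1]#[CH:10]>>Brc1ccc(-[c:3]2[cH:4][c:5](=[O:7])[cH:10][cH:1][o:2]2)cc1`. The step drawn here, read from left to right, is a [4+2] cycloaddition of an alpha-oxoketene with an alkyne to a 4H-pyran-4-one. What are you starting from? On the left stands `[O:7]=[C:5]=[CH:4][C:3](=[O:2])c1ccc(Br)cc1`, a para-bromophenyl ketone: the aryl ring and the carbonyl oxygen O2 sit on C3, and C3 is joined to C4, the outer carbon of a ketene unit whose central carbon C5 bears O7. Beside it stands `[CH:1]#[CH:10]`, ethyne, with C1 and C10 at its two ends, each carrying one hydrogen. And on the right? There you have `[O:7]=[c:5]1[cH:10][cH:1][o:2][c:3](-c2ccc(Br)cc2)[cH:4]1`, a ring of six atoms, five of them carbon and one oxygen. Where do the new bonds sit? O2, the ketone oxygen on the left, is the ring oxygen on the right, and O2-C1 is its new bond. C5-C10 is the new bond at the ketene carbon that bears O7. What is broken, then? No bond comes apart altogether; what you see instead is a shift in the drawn bonds. O2-C3 drops to a single bond, C4-C5 drops to a single bond, and C3-C4 rises to a double bond. C1-C10, a triple bond on the left, is drawn as a double bond in the ring.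

Both reaction energies are taken between the separate, relaxed molecules of the two sides, the reactant side's energy being taken off the product side's; everything here is at B3LYP-D3(BJ)/def2-SVP in the gas phase, the geometries and harmonic frequencies too; the class is one in which two molecules become one; free energies are for ideal gases at 298.15 K, each species at 1 atm. For this step the calculation gives a reaction energy of -64.3 kcal/mol in electronic energy and of -46.9 kcal/mol in free energy: its correction is +17.4 kcal/mol. Two molecules end as one, so free motion has turned into vibration: the entropy term alone comes to +13.1 kcal/mol; zero-point energy and thermal enthalpy make up the other +4.3 kcal/mol of the correction. Taking every class together, over 22,021 computed steps in which two molecules become one, none larger than 28 non-hydrogen atoms, +18.1 kcal/mol is the median correction, and from +16.1 kcal/mol to +19.7 kcal/mol lie four in five; a step of an unknown class can go by this: add 18.1 kcal/mol to its electronic reaction energy, give or take 2.0 kcal/mol. That count is mostly of cycloadditions, though, and a whole class of any kind can lie outside its margin, often at about 15 kcal/mol. Within the class, over 277 counted steps, the correction has its median at +18.8 kcal/mol; +17.5 kcal/mol to +20.1 kcal/mol holds four of five; this step's own correction lies under that range. To estimate the reaction energy in free energy of a further step of this class, add 18.8 kcal/mol to its electronic reaction energy and allow 1.3 kcal/mol, that range's farthest reach from its median; such a margin covers the correction alone and says nothing of how accurate either reaction energy is. The coarser rule, worked on this step, gives -46.2 kcal/mol where the calculation has -46.9 kcal/mol: 0.7 kcal/mol apart, inside the coarser rule's margin of 2.0 kcal/mol. With the class known, -64.3 kcal/mol plus 18.8 kcal/mol comes to -45.5 kcal/mol, which leaves 1.4 kcal/mol to the computed -46.9 kcal/mol, outside the class's margin of 1.3 kcal/mol; the nearer estimate is the coarser one. With the geometries unchanged, a better level, ωB97M-V/def2-TZVP, gives this step an electronic reaction energy of -56.9 kcal/mol.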